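`O=c1o[cH:2][c:8](-c2ccccc2)[cH:1][cH:3]1.[CH:6]#[CH:7]>>O=C1O[C@H:2]2[C:8](c3ccccc3)=[CH:1][C@@H:3]1[CH:6]=[CH:7]2`

`O=c1o[cH:2][c:8](-c2ccccc2)[cH:1][cH:3]1.C[C:6]#[CH:7]>>C[C:6]1=[CH:7][C@@H:2]2OC(=O)[C@H:3]1[CH:1]=[C:8]2c1ccccc1`

The pair shown is made of two reactions of a single class: from left to right as drawn, a Diels-Alder reaction of a 2-pyrone with an alkyne each time.

Both the hydrogen member and the methyl member start from one and the same pyrone, a six-membered ring of the ring oxygen, the carbonyl carbon, C3, C1, C8 and C2, with a phenyl group on C8. With it on the left-hand side of each reaction stands an alkyne, whose triple bond joins C6 and C7. On the right-hand side of each stands one molecule, a bridged bicycle with C2 and C3 as its bridgeheads. Three bridges of two atoms each connect them: C8 and C1; C7 and C6; and the ring oxygen with the carbonyl carbon. The right-hand side has two bonds that the left-hand side has not: C3-C6 forms, and C2-C7 forms. No bond breaks as drawn. Within the former pyrone ring, C1-C8 rises to a double bond, while C3-C1 and C8-C2 drop to a single bond. C6-C7 drops to a double bond. The one group that is changed sits on C6: a hydrogen atom in the hydrogen member, a methyl group in the methyl member. C6 is itself an atom whose bonds change. On the left-hand side the group stands on one end of the triple bond; on the right-hand side it stands on the carbon of the C6-C7 double bond that is bonded to C3.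

The four numbers rest on the structures optimised in the gas phase; neither the kind of energy nor the level changes: each number is an electronic reaction energy at B3LYP-D3(BJ)/def2-SVP; right-hand side less left-hand side, taken between the separate, relaxed molecules of the two sides: that is either member's reaction energy; a difference of 1.0 kcal/mol or less is too close to call; above that, the lower reaction energy is the more negative or less positive one.

The hydrogen member's reaction energy in the gas phase amounts to -40.3 kcal/mol, the methyl member's to -38.7 kcal/mol: a difference of 1.6 kcal/mol, and the hydrogen member lies lower.

In a conductor-like polarizable continuum model of acetonitrile, -38.2 kcal/mol is computed as the reaction energy of the hydrogen member, -36.8 kcal/mol as that of the methyl member: a difference of 1.4 kcal/mol, and the hydrogen member lies lower.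

Subtracting the hydrogen member's reaction energy from the methyl member's gives the energy of a formal exchange: the methyl member's reaction forwards, the hydrogen member's backwards.

Between the gas phase and the conductor-like model of acetonitrile the shifts in reaction energy are +2.1 kcal/mol for the hydrogen member, +1.9 kcal/mol for the methyl member; that takes the difference from +1.6 kcal/mol to +1.4 kcal/mol: a change of 0.2 kcal/mol.

In this class, where 533 pairs of 315 reactions are counted, 0.5 kcal/mol is the median size of a difference's change, 2.0 kcal/mol that of a reaction energy's shift; in eight pairs out of ten the change is 0.9 kcal/mol or less; ranking is possible in the gas phase for 414 pairs: in the conductor-like model of acetonitrile the ranking comes out the same in 383, opposite in none, too close to call in 31; that count includes this pair.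

Given a further pair from this class, take the difference in the conductor-like model of acetonitrile to be its value in the gas phase: within 0.9 kcal/mol of that value eight times out of ten; the ranking is kept in 383 of 414 ranked pairs; the 0.5 kcal/mol of a difference compares with 2.0 kcal/mol for a reaction energy on its own: at least double; the counts compare one setting with the other and give no verdict on the continuum model.

This pair's own difference changes by 0.2 kcal/mol between the two settings, within the rule's 0.9 kcal/mol; and the hydrogen member keeps the lower reaction energy from the gas phase to the conductor-like model of acetonitrile.

How often such an estimate holds was counted on some computed cases of the class; for further cases it may hold less often.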